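Picture what the forecaster had in hand: the drawn structures, the list of bonds that change, and the question. It had no number from any calculation. You are in the same position for the next minute, so look at the reaction with me: `C[CH:5]=[O:7].C=[C:6]=[CH:2][CH2:1]N>>C=[C:6]([CH:5](C)[OH:7])/[CH:2]=[CH:1]\N`.

What do the drawings tell you? The aldehyde `C[CH:5]=[O:7]` meets the allene `C=[C:6]=[CH:2][CH2:1]N`, and the product side is one molecule, `C=[C:6](/[CH:2]=[CH:1]\N)[CH:5](C)[OH:7]`. C5-C6 forms between the carbonyl carbon and the middle carbon of the allene. O7-H1 forms, and C1-H1 breaks. C1 is the carbon that bears the amino group. The reacting atoms make a ring of six atoms at the saddle point. In the drawings C6-C2 drops to a single bond, C2-C1 rises to a double bond, and C5-O7 drops to a single bond.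

How did the forecast run? The forecaster reasoned that an aldehyde with no activation should give a high barrier in a hydrogen-shifting addition of this type. It then expected two features to bring the barrier down. The amino group was thought to weaken the bond from C1 to H1. The forecaster argued that the cumulated double bonds would give up energy when the middle carbon rehybridises. Against this, the forecaster judged that the middle allene carbon should be a poor nucleophile. It reasoned that the way the energy is counted would take something off the barrier as well.

And the geometry? The forecaster expected H1 to lie closer to C1 than to O7 at the saddle point. It reasoned that a weakened bond and an energy-releasing step should mean only moderate stretching of the bond from C1 to H1. With the hydrogen pictured mostly on its donor carbon, the forecaster concluded that the transition state would be early.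

Bond orders (Wiberg, IAO basis) and IAO charges are ours, at B3LYP-D3(BJ)/def2-SVP on the geometries of the RGD1 data set. The saddle point and the energies are that set's own: electronic energies at B3LYP-D3/TZVP in the gas phase, each side as the set optimised it, each molecule on its own. The set assigned the saddle point to this reaction with a trained classifier, and it reports no path followed from it at a DFT level.

Begin with the hydrogen, the atom that changes hands. The optimised saddle point has C1-H1 at 1.28 Å at the transition state. On that breaking bond, the forecast of 1.25 Å for C1-H1 was 0.03 Å too short, which counts as a hit. Where does the oxygen sit? The same structure shows O7-H1 at 1.35 Å. The forecast of 1.42 Å for O7-H1 was 0.07 Å too long, which counts as a hit. The new carbon-carbon contact completes the ring, with C5-C6 at 2.14 Å.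

How far has each bond come? Lengths of different bond types are awkward to set side by side, and bond orders serve you here. In the calculation C1-H1 has made 46% of its change in bond order, and C5-C6 has made 42% of its change in bond order. For the bond to oxygen, O7-H1 has made 39% of its change in bond order. You can also note that on average the three forming and breaking bonds stand at 42% of their change in bond order. As to the look of the saddle point, the blind forecast that the transition state would be early does not hold: the transition state is central.

Now the energies. What does the step give back? The two sides are separated by a -30.5 kcal/mol reaction energy. For the way back the data set has a 59.2 kcal/mol reverse barrier above the product. How high is the forward climb? It comes out as a barrier above the separate reactants that comes to 28.7 kcal/mol. Set against this number, the blind forecast of 24.0 kcal/mol for the barrier was 4.7 kcal/mol too low.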